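`CC(C)c1ccc([C:6]2=[CH:5][C:9](=[O:3])[C:8](=[O:4])[O:7]2)cc1`

The bonds that have to be broken, O7-C8 and C8-C9, carry their labels in the reaction as drawn: `CC(C)c1ccc([C:6]2=[CH:5][C:9](=[O:3])[C:8](=[O:4])[O:7]2)cc1>>CC(C)c1ccc([C:6]([CH:5]=[C:9]=[O:3])=[O:7])cc1.[C-:8]#[O+:4]`. As drawn, from left to right, this step is a loss of carbon monoxide from a furan-2,3-dione to an alpha-oxoketene. The reactant `CC(C)c1ccc([C:6]2=[CH:5][C:9](=[O:3])[C:8](=[O:4])[O:7]2)cc1` holds a five-membered heterocycle beside its benzene ring. Going round that heterocycle one meets O7, C6, C5, C9 and C8, and C8 closes back onto O7. C6 and C5 share the carbon-carbon double bond of the heterocycle. C5 carries one hydrogen. C6 carries the aryl substituent, a benzene ring with an isopropyl group para to C6. C9 and C8 are neighbouring carbonyl carbons: C9 bears O3, and C8 bears O4. O7 is the only oxygen in the heterocycle, bonded to C6 and to C8.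

O7-C8 breaks, which opens the heterocycle at its oxygen, and C8-C9 breaks as well. Both of these bonds end at C8, so C8 is bonded to O4 alone in the small product, carbon monoxide `[C-:8]#[O+:4]`. C8-O4 rises to a triple bond. O7 stays on C6, and O7-C6 rises to a double bond. C5-C6 drops to a single bond, and C9-C5 rises to a double bond. C9 bears O3 by a double bond in both drawings. No bond forms between atoms that are apart in the reactant. What is new in the open-chain product `CC(C)c1ccc([C:6](=[O:7])[CH:5]=[C:9]=[O:3])cc1` is a carbonyl group at C6 and a ketene at C9, joined through C5, which keeps its hydrogen.

B3LYP-D3(BJ)/def2-SVP, gas phase, for energies, geometries and harmonic frequencies alike; in this class one molecule passes through the saddle point, and both barriers count from the reactant at its lowest located minimum. Vibrations keep half a quantum each even at absolute zero: the zero-point energy; its change on the way to the saddle point goes into the barrier. This reaction's barrier: 28.8 kcal/mol in electronic energy, 26.0 kcal/mol with zero-point energy; the correction is -2.8 kcal/mol. 313 reactions of the class are counted: their median correction is -2.8 kcal/mol, and four of five run from -3.0 kcal/mol to -2.5 kcal/mol. A margin of 0.3 kcal/mol around the electronic barrier less 2.8 kcal/mol took in at least four in five of these reactions: keep it for a further reaction. For this reaction the median correction gives 26.0 kcal/mol, the computed barrier 26.0 kcal/mol: a gap of 0.0 kcal/mol, inside the margin.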